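What actually changes in this molecule when the acetyl group ends up on nitrogen? Start with the groups that the drawing puts on the reacting atoms: `C[C:9](=O)[O:8]/[C:7](C)=[N:3]/c1ccoc1>>C[C:9](=O)[N:3](c1ccoc1)[C:7](C)=[O:8]`. As drawn, from left to right, this step is a Mumm rearrangement.

On the left, C7 is the centre to look at. It carries a methyl group, a double bond to N3 and a single bond to O8. N3 has two neighbours, C7 and a carbon of a furan ring. That ring has five atoms, four carbons and one oxygen, and the carbon joined to the nitrogen is not one of the two next to the ring oxygen. O8 bridges C7 and C9. C9 is the carbonyl carbon of an acetyl group: it bears a methyl group and a doubly bonded oxygen that carries no label. The chain runs N3, C7, O8, C9, and three bonds separate the nitrogen from the acetyl carbon.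

Four bonds change. N3-C9 forms, O8-C9 breaks, C7-N3 drops to a single bond, and C7-O8 rises to a double bond. The furan ring and both methyl groups keep their bonds as drawn. In the product N3 bears three carbons: the furan carbon, C7 and C9. C7 and C9 are now both carbonyl carbons, each with its methyl group, and O8 is the carbonyl oxygen of C7.

Geometries from B3LYP-D3(BJ)/def2-SVP; on them electronic energies in the gas phase, barriers from the reactant at its lowest located minimum. 22.1 kcal/mol at M06-2X/def2-TZVP, 19.6 kcal/mol at ωB97M-V/def2-TZVP: this step's barrier moves by -2.5 kcal/mol between the two. For that change the class's median is -2.5 kcal/mol over 96 steps computed alike; eight of ten lie between -2.9 kcal/mol and -2.1 kcal/mol; this step lies inside that span. The barrier at M06-2X/def2-TZVP with the class's median added came within 0.4 kcal/mol of the barrier at ωB97M-V/def2-TZVP in eight of ten or more of these steps: allow for as much on a next step of the class. For this step the sum is 19.6 kcal/mol and the barrier at ωB97M-V/def2-TZVP 19.6 kcal/mol: 0.0 kcal/mol apart, within the allowance; taken as it is, the barrier at M06-2X/def2-TZVP misses that at ωB97M-V/def2-TZVP by 2.5 kcal/mol; this step is one of the 96 steps counted.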